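Notes to self on one ring step, drawn with labels: `C[C@H:2]1O[C:5](N)=[N:6][CH2:7]1>>C[C@H:2]1O[C@@:5]1(N)[N:6]=[CH2:7]`.

On first sight the forecaster thought of a ring contraction, with the five-membered ring collapsing to a three-membered one.

My own reading of the drawing, so that I can follow the atoms later. The reactant ring runs from C2 to the ring oxygen, on to C5, then N6, then C7 and back to C2. C2 carries the methyl group and one hydrogen. C5 carries the amino group and is double-bonded to N6. C7 is the ring methylene. In the product, C2-C5 is a new bond, and it closes a three-membered ring of C2, the oxygen and C5. C2-C7 breaks. C7-N6 rises to a double bond and C5-N6 drops to a single bond, so N6 and C7 end up outside the ring as a chain on C5. The amino group stays on C5 and the methyl group stays on C2.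

The forecaster judged the five-membered reactant to be a comfortable ring. It reasoned that the three-membered ring would be expensive to make. It also thought that the sharing of electrons among the amino group, C5, N6 and the ring oxygen would be largely lost. The step should therefore be strongly uphill. C2 was thought to be a modest migrating group. The forecaster argued that the oxygen on C2 and the amino group on C5 would give some push toward C5. It reasoned that this push would be too weak to make the small ring cheap. It thought that C7 would have to become planar during the stretch of its bond to C2. It reasoned that no leaving group or outside partner would lower the cost. The forecaster expected a barrier above those of typical pericyclic steps. At the saddle point it expected C2-C5 to be fairly short already and C2-C7 to be clearly stretched. The forecaster concluded that the transition state should be late, on the road to the product.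

Now the computed path. What follows is electronic energy at ωB97M-V/def2-TZVP on geometries from B3LYP-D3(BJ)/def2-SVP in the gas phase wherever nothing else is named, with each barrier counted from the minimum at the reactant end of the path. Energy comes first: the path carries a reaction energy in electronic energy between the minima at the two ends of the path at ωB97M-V/def2-TZVP//B3LYP-D3(BJ)/def2-SVP in the gas phase that comes to 40.6 kcal/mol.

Then the climb itself. With the saddle point and the minima on both sides kept as optimised at B3LYP-D3(BJ)/def2-SVP, the barrier in electronic energy above the minimum at the reactant end of the path in the gas phase comes to 81.8 kcal/mol at B3LYP-D3(BJ)/def2-SVP, 89.4 kcal/mol at M06-2X/def2-TZVP and 90.1 kcal/mol at ωB97M-V/def2-TZVP. The blind forecast of 72.0 kcal/mol for the barrier in electronic energy above the minimum at the reactant end of the path at ωB97M-V/def2-TZVP//B3LYP-D3(BJ)/def2-SVP in the gas phase lies 18.1 kcal/mol under the calculated value.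

Next, the geometry of the saddle point, where C2, C5, N6 and C7 form a ring of four atoms. For the forming bond, the structures along the path carry a C2-C5 distance of 1.48 Å at the product end of the path and a C2-C5 distance of 2.07 Å at the transition state. The forecast of 2.05 Å for C2-C5 is 0.02 Å shorter than the calculated value and counts as a hit. On the breaking bond, the path runs from a C2-C7 distance of 1.56 Å at the reactant end of the path to a C2-C7 distance of 2.82 Å at the transition state. The forecast of 2.30 Å for C2-C7 is 0.52 Å shorter than the calculated value.

Electrons now. Bond orders are Wiberg bond orders in the IAO basis and charges are IAO charges, at B3LYP-D3(BJ)/def2-SVP. The two carbon-carbon contacts stand at a bond order of 0.34 for C2-C5 at the transition state and a bond order of 0.19 for C2-C7. The two bonds at N6 carry a bond order of 1.75 for C7-N6 and a bond order of 1.25 for C5-N6.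

The charges come next, atom by atom. The path has C2 with a charge of 0.09 e at the reactant end of the path and C2 with a charge of -0.16 e at the transition state. The ring methylene gives C7 with a charge of -0.14 e at the reactant end of the path and C7 with a charge of -0.11 e at the transition state. The carbon bearing the amino group gives C5 with a charge of 0.42 e at the reactant end of the path and C5 with a charge of 0.42 e at the transition state.

What about the sequence of events? Along the path the bonds change in one stage, and along the path C2-C7 changes before C2-C5.

How far have the bonds come at the saddle point? C2-C5 has made 36% of its change in bond order at the transition state, and C2-C7 has made 84% of its change in bond order. The two forming and breaking bonds have made 60% of their change in bond order on average. The blind forecast that the transition state would be late holds: this is a late transition state.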